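`CO[C:3]1=[C:6](C)[C@H:9]2[C:11](=O)[O:10][C@@H:8]1[C:2](C(F)(F)F)=[CH:1]2>>O=[C:11]=[O:10].CO[c:3]1[cH:8][c:2](C(F)(F)F)[cH:1][cH:9][c:6]1C`

`C[C:6]1=[C:3](C(F)(F)F)[C@H:8]2[C:2](C(F)(F)F)=[CH:1][C@@H:9]1[C:11](=O)[O:10]2>>O=[C:11]=[O:10].C[c:6]1[cH:9][cH:1][c:2](C(F)(F)F)[cH:8][c:3]1C(F)(F)F`

One class holds both reactions shown: taken from left to right as drawn, either one is a retro-Diels-Alder loss of carbon dioxide from the bicyclic adduct of a 2-pyrone and an alkyne.

The group on C3 is the single change between the two structures: a methoxy group in the methoxy member, a trifluoromethyl group in the trifluoromethyl member. On the left-hand side of each reaction stands one bicyclic adduct. Its bridgeheads are C8 and C9, joined by three bridges: the C3-C6 double bond, the C1-C2 double bond, and the ester bridge of O10 and C11. On the right-hand side stand two molecules: carbon dioxide, built from C11, O10 and the carbonyl oxygen, and a substituted benzene whose six-membered ring runs through C3, C8, C2, C1, C9 and C6. For both members, two bonds are gone, C9-C11 and C8-O10, and the right-hand side has no connection between atoms that the left-hand side lacks. O10-C11, a single bond in the adduct, rises to a double bond in carbon dioxide. C1-C2 and C3-C6, double bonds on the left, are ring bonds of the benzene on the right. C9-C1, C9-C6, C2-C8 and C8-C3, single bonds on the left, are ring bonds of the benzene as well. The varied group stands on C3 on both sides. On the left, C3 is an end of the C3-C6 double bond, next to C8, the carbon of the broken C8-O10 bond, and further off from C9, with C6 between them. On the right, C3 is the ring carbon between C8 and C6.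

Reactants and products keep their gas-phase structures, and the solvent model is applied to these in a single-point calculation; for both members the reaction energy is taken between the separate, relaxed molecules of the two sides, right-hand side less left-hand side; what is compared throughout is the electronic reaction energy at B3LYP-D3(BJ)/def2-SVP; a difference of 1.0 kcal/mol or less is too close to call; above that, the lower reaction energy is the more negative or less positive one.

The methoxy member has a reaction energy of -49.9 kcal/mol in the gas phase, the trifluoromethyl member one of -46.3 kcal/mol: a difference of 3.6 kcal/mol, and the methoxy member lies lower.

For the reaction energy in a conductor-like polarizable continuum model of toluene the calculation returns -48.4 kcal/mol for the methoxy member and -44.5 kcal/mol for the trifluoromethyl member; the two differ by 3.9 kcal/mol, with the methoxy member the lower.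

On paper, the trifluoromethyl member's reaction forwards and the methoxy member's backwards add up to an exchange, whose energy is the trifluoromethyl member's reaction energy less the methoxy member's.

On going from the gas phase to the conductor-like model of toluene the reaction energy of the methoxy member shifts by +1.5 kcal/mol, the one of the trifluoromethyl member by +1.8 kcal/mol; that takes the difference from +3.6 kcal/mol to +3.9 kcal/mol: a change of 0.3 kcal/mol.

Within the class (326 counted pairs from 245 reactions), a pair's difference changes by a median of 0.1 kcal/mol, against 1.6 kcal/mol for a reaction energy alone, both as sizes; in eight pairs out of ten the change is 0.3 kcal/mol or less; for the 247 pairs that can be ranked in the gas phase, the ranking in the conductor-like model of toluene is the same in 239, reversed in none and too close to call in 8; that count includes this pair.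

Given a further pair from this class, the difference in the gas phase is kept as the estimate in the conductor-like model of toluene, with 0.3 kcal/mol either way covering eight cases out of ten; in 239 of the 247 ranked pairs the lower member stays the same; one reaction energy alone shifts by 1.6 kcal/mol in the median, at least double the 0.1 kcal/mol of a difference; agreement between the two settings is counted; the accuracy of the continuum model is a separate matter.

This pair's own difference changes by 0.3 kcal/mol between the two settings, within the rule's 0.3 kcal/mol; in the gas phase as in the conductor-like model of toluene, the lower reaction energy belongs to the methoxy member.

How often such an estimate holds was counted on some computed cases of the class; for further cases it may hold less often.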